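The bonds to settle in `O=[C:2]=[CH:1]F.C1CC1[CH:7]=[O:4]>>O=[C:2]1[C@H:1](F)[C@H:7](C2CC2)[O:4]1`: C1-C7 and C2-O4 form, while C1-C2 and C7-O4 each drop to a single bond. The step drawn here, read from left to right, is a [2+2] cycloaddition of a ketene with a carbonyl compound to a beta-lactone.

The left side holds two molecules. `O=[C:2]=[CH:1]F` is fluoroketene, with C2 as the central carbon of the ketene unit and C1 as its end carbon, which bears the fluorine. `[O:4]=[CH:7]C1CC1` is cyclopropanecarbaldehyde, with C7 as the aldehyde carbon and O4 as the aldehyde oxygen; the cyclopropyl ring sits on C7. The right side holds one molecule, `O=[C:2]1[O:4][C@@H:7](C2CC2)[C@H:1]1F`, a four-membered lactone ring. In that ring C2 is the lactone carbonyl carbon and O4 is the ring oxygen. The end carbon of the ketene is now joined to the aldehyde carbon, and the fluorine on C1 and the cyclopropyl ring on C7 stand on neighbouring ring atoms. C1 and C7 are each drawn as stereocentres in the product.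

The level is B3LYP-D3(BJ)/def2-SVP in the gas phase, for geometries and harmonic frequencies too; both reaction energies are taken between the separate, relaxed molecules of the two sides, the reactant side's energy being taken off the product side's; throughout this class two molecules become one. In electronic energy the reaction energy is -41.6 kcal/mol, with zero-point energy -36.8 kcal/mol: this step's correction comes to +4.8 kcal/mol. Zero-point energy is what vibrations hold even at absolute zero; two molecules end as one, so free motion has turned into further vibrations, and the product side holds more zero-point energy. Across all classes, over 22,029 computed steps in which two molecules become one (none larger than 28 non-hydrogen atoms), around a median of +4.5 kcal/mol, four in five of the corrections lie from +3.4 kcal/mol to +5.6 kcal/mol; without a class to go by, the estimate is the electronic reaction energy plus 4.5 kcal/mol, give or take 1.1 kcal/mol. That margin comes from the classes counted, most of them cycloadditions, and holds less often outside them. The 383 steps counted for this class have their median correction at +4.8 kcal/mol, and four in five of the corrections lie between +4.2 kcal/mol and +5.2 kcal/mol; the step told here stands inside that range. On a further step of the class the estimate of the reaction energy with zero-point energy is its electronic reaction energy plus 4.8 kcal/mol, give or take 0.6 kcal/mol, that range's farthest reach from its median; neither margin says how accurate a reaction energy is at this level: each measures the spread of the correction. For this step the count of molecules alone leads to -37.1 kcal/mol, the calculation to -36.8 kcal/mol: a gap of 0.3 kcal/mol, inside the count's margin of 1.1 kcal/mol. The class's rule on this step: -41.6 kcal/mol plus 4.8 kcal/mol gives -36.8 kcal/mol, which is the computed value to the tenth; here the class's rule comes nearer.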